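How high is the barrier of the step `O=[N+]([O-])c1ccc([C:3]#[N+:2][O-:9])cc1.N#C[C:6]#[C:1]C#N>>N#C[c:6]1[c:3](-c2ccc([N+](=O)[O-])cc2)[n:2][o:9][c:1]1C#N`, and what does its transition state look like?

On seeing the structures, the forecaster pictured C3 and O9 as the two ends of a dipole that would add across the triple bond between C1 and C6. As drawn, from left to right, this step is a 1,3-dipolar cycloaddition of a nitrile oxide to an alkyne. Partner A is `O=[N+]([O-])c1ccc([C:3]#[N+:2][O-:9])cc1`, which bears N2, C3 and O9, and partner B is `N#C[C:6]#[C:1]C#N`, which bears C1 and C6.

The drawings give the starting point. In partner A, C3 is triple-bonded to N2, N2 carries the formal plus charge and O9 the formal minus charge. C3 is attached to a benzene ring, and the opposite position of that ring holds a nitro group. In partner B, C1 and C6 are joined by a triple bond, and each carries a cyano group. The new bonds are C3-C6 and O9-C1. The ring of the product holds five atoms, C3, N2, O9, C1 and C6, with N2 and O9 still bonded to each other.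

The forecaster reasoned that two new sigma bonds would be paid for with two pi bonds and that the closed ring would bring a further gain. The forecaster concluded that the step would be strongly exothermic, and it expected an early transition state with long forming bonds. The forecaster reasoned that the carbon end of the dipole had the larger orbital coefficient, so C3-C6 should run ahead of O9-C1, but that premise is mistaken for a nitrile oxide's donor orbital, the HOMO, which is larger on the oxygen. O9-C1 was thought to be the longer of the two forming bonds at the saddle point. The forecaster argued that the two cyano groups would make the alkyne a strong acceptor, and that donation from the dipole should hold the electronic barrier down. The forecaster judged the nitro group too remote to shift that barrier much. It expected the entropy cost of bringing two molecules together to come on top of the electronic barrier, which would give the free-energy barrier.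

Now the calculation. For its energies, unless something else is named, an energy here is a free energy (harmonic, 1 atm) at ωB97M-V/def2-TZVP on geometries from B3LYP-D3(BJ)/def2-SVP in the gas phase and a barrier is counted from the separated molecules.

The whole step comes first: between its two sides stands a reaction energy that comes to -67.7 kcal/mol in free energy (harmonic, 1 atm) between the separate, relaxed molecules of the two sides at ωB97M-V/def2-TZVP//B3LYP-D3(BJ)/def2-SVP in the gas phase.

The barrier comes apart into the price of reshaping each partner and what the reshaped partners offer each other. The 16.7 kcal/mol of electronic energy to distort partner A, the 10.5 kcal/mol of electronic energy to distort partner B and the electronic interaction energy of -17.5 kcal/mol between them add up to the barrier of 9.7 kcal/mol in electronic energy above the separated molecules at B3LYP-D3(BJ)/def2-SVP in the gas phase.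

What does a surrounding continuum do to that barrier? Going from the gas phase to the SMD (solvation model based on density) continuum model of acetonitrile at B3LYP-D3(BJ)/def2-SVP, in electronic energy, moves the barrier, counted from the separated molecules, by 0.1 kcal/mol: the two values count as about the same. Going from the gas phase to the SMD (solvation model based on density) continuum model of toluene at B3LYP-D3(BJ)/def2-SVP, in electronic energy, raises the barrier, counted from the separated molecules, by 1.3 kcal/mol.

The free energy is the quantity that answers the question. One set of structures, the saddle point and the minima on both sides as optimised at B3LYP-D3(BJ)/def2-SVP, gives a barrier in free energy (harmonic, 1 atm) above the separated molecules in the gas phase of 20.4 kcal/mol at B3LYP-D3(BJ)/def2-SVP, 25.8 kcal/mol at B3LYP/6-31G(d), 18.4 kcal/mol at B3LYP-D3(BJ)/6-31G(d), 26.0 kcal/mol at M06-2X/def2-TZVP and 22.3 kcal/mol at ωB97M-V/def2-TZVP. The blind forecast of 19.0 kcal/mol for the barrier in free energy (harmonic, 1 atm) above the separated molecules at ωB97M-V/def2-TZVP//B3LYP-D3(BJ)/def2-SVP in the gas phase came out 3.3 kcal/mol too low.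

Next, the geometry of the saddle point. The optimised structure has C3-C6 measuring 2.24 Å at the transition state, and the forecast of 2.15 Å for C3-C6 came out 0.09 Å too short, which counts as a hit.

On the oxygen side stands O9-C1 measuring 2.18 Å. The forecast of 2.40 Å for O9-C1 came out 0.22 Å too long. The guess that O9-C1 would be the longer of the two forming bonds did not hold.

For scale, the finished ring has C3-C6 measuring 1.45 Å at the product end of the path and O9-C1 measuring 1.34 Å.

How far have the bonds come at the saddle point? The bond orders are of Wiberg's kind, in the IAO basis and the charges are IAO charges, at B3LYP-D3(BJ)/def2-SVP. The bond order of C3-C6 at the transition state, 0.26, and that of O9-C1, 0.24, are about the same. In the same structure the bonds present from the start carry a bond order of 1.44 for N2-O9 at the transition state, a bond order of 2.09 for C3-N2 and a bond order of 2.27 for C6-C1. C3-C6 has made 22% of its change in bond order, and O9-C1 has made 20% of its change in bond order. The pair shows a synchronicity of 0.97 at the transition state. Along the path the bonds change in one stage. The two forming bonds have made 21% of their change in bond order on average at the transition state. The blind forecast that the transition state would be early holds: the saddle point is early.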